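`CC(C)[N+:4]([B-:2](F)(F)[CH2:5][CH:7]=[CH2:3])=[CH2:6]>>CC(C)[N:4]([B:2](F)F)[CH2:6][CH2:3][CH:7]=[CH2:5]`

`F[B-:2](F)([CH2:5][CH:7]=[CH2:3])[N+:4](C1OCCO1)=[CH2:6]>>F[B:2](F)[N:4](C1OCCO1)[CH2:6][CH2:3][CH:7]=[CH2:5]`

Read from left to right, both reactions drawn here are of one class: each is a transfer of the allyl group from boron to the imine carbon within the adduct of an allylborane with an imine, over a ring of six, giving an aminoborane.

Both the isopropyl member and the 1,3-dioxolan-2-yl member start from the same core. A boron, B2, carries two fluorines and an allyl group running C5, C7, C3, and it is joined to the nitrogen N4 of an imine whose carbon, C6, is a plain methylene. As drawn, B2 has a formal minus charge and N4 a formal plus charge. In both reactions C3, the terminal carbon of the allyl double bond, forms a new bond to C6, and the C5-B2 bond breaks. C3-C7 drops to a single bond, C7-C5 rises to a double bond, and N4-C6 drops to a single bond. The ring runs B2, C5, C7, C3, C6, N4 and back to B2.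

The one change is the group on N4. The isopropyl member has an isopropyl group there. The 1,3-dioxolan-2-yl member has a five-membered ring with two oxygens, attached through the carbon between them. N4 is a ring atom bonded to C6, which gains a bond, and to B2, which loses one. Each product is neutral: N4 holds B2 with its two fluorines, the group it started with, and a four-carbon chain running C6, C3, C7, C5.

Both kinds of energy are computed on one set of geometries, optimised at B3LYP-D3(BJ)/def2-SVP, with the harmonic frequencies from there; a gap is called only where it is larger than 1.0 kcal/mol; either member's barrier starts from the reactant at its lowest located minimum; every barrier below is computed at B3LYP-D3(BJ)/def2-SVP in the gas phase; a zero-point-corrected energy holds the electronic energy and the zero-point energy of the harmonic vibrations.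

In electronic energy the barrier is 7.1 kcal/mol for the isopropyl member and 3.9 kcal/mol for the 1,3-dioxolan-2-yl member; between the two lies a gap of 3.2 kcal/mol, the 1,3-dioxolan-2-yl member being the lower.

The isopropyl member comes to a barrier of 7.6 kcal/mol in the zero-point-corrected energy, the 1,3-dioxolan-2-yl member to one of 4.4 kcal/mol: the two lie 3.2 kcal/mol apart, and the 1,3-dioxolan-2-yl member has the lower barrier.

The change from electronic energy to the zero-point-corrected energy moves the isopropyl member's barrier by +0.5 kcal/mol and the 1,3-dioxolan-2-yl member's by +0.5 kcal/mol; the gap, the 1,3-dioxolan-2-yl member's barrier less the isopropyl member's, stays at -3.2 kcal/mol: unchanged to the tenth.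

For the 101 pairs counted in this class, which 97 reactions make up, the median size of a barrier's move is 0.3 kcal/mol, that of a gap's move 0.1 kcal/mol; 0.2 kcal/mol or less is the move of eight gaps in ten; counted over the 71 pairs whose gap is called in electronic energy: the same order in the zero-point-corrected energy in 69, the other order in none, too close to call in 2; this pair is one of those counted.

Where a further pair of the class comes in, the estimate of the gap in the zero-point-corrected energy is the gap in electronic energy, to within 0.2 kcal/mol in eight cases of ten; the barriers themselves move at least twice as far: 0.3 kcal/mol in the median against 0.1 kcal/mol; these numbers leave aside how near the harmonic treatment comes to the truth.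

For this pair the gap's move is 0.0 kcal/mol: within the 0.2 kcal/mol that covers eight cases of ten; and the order stands: the lower barrier is the 1,3-dioxolan-2-yl member's in electronic energy and in the zero-point-corrected energy.

How often such an estimate holds was counted on some computed cases of the class; for further cases it may hold less often.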